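Methoxy member: `CO[c:8]1[cH:4][cH:2]oc(=O)[cH:5]1.C[C:1]#[C:6]C>>CO[C:8]1=[CH:4][C@H:2]2OC(=O)[C@@H:5]1[C:1](C)=[C:6]2C`

Trifluoromethyl member: `O=c1o[cH:2][cH:4][c:8](C(F)(F)F)[cH:5]1.C[C:1]#[C:6]C>>C[C:1]1=[C:6](C)[C@@H:2]2OC(=O)[C@H:5]1[C:8](C(F)(F)F)=[CH:4]2`

The two reactions shown share their class: either one, taken from left to right as drawn, is a Diels-Alder reaction of a 2-pyrone with an alkyne.

One group is swapped between the two: C8 carries a methoxy group in the methoxy member and a trifluoromethyl group in the trifluoromethyl member. The left-hand side of each has two molecules. One is the pyrone, a six-membered ring running through the ring oxygen, the carbonyl carbon, C5, C8, C4 and C2. The other is the alkyne, with the triple bond C1-C6 and a methyl group on each of those two carbons. The right-hand side has one bridged bicyclic molecule. Two bonds form, C5-C1 and C2-C6, and they close a new six-membered ring of C5, C1, C6, C2, C4 and C8. The ester link from C2 through oxygen and the carbonyl carbon to C5 bridges that ring. No bond is gone outright. C5-C8 drops to a single bond. C4-C2 drops to a single bond. C8-C4 rises to a double bond. C1-C6, triple on the left, is double on the right. The swapped group sits on C8 on both sides. C8 has ring bonds that change order but takes no new bond itself. It is next to C5, one end of a new bond, and two bonds away from C2, the other pyrone end.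

What is compared throughout is the electronic reaction energy at B3LYP-D3(BJ)/def2-SVP; for both members the reaction energy is taken between the separate, relaxed molecules of the two sides, right-hand side less left-hand side; the same structures, those optimised in the gas phase, are used in both media; lower means more negative or less positive, and a lower member is named only where the two differ by more than 1.0 kcal/mol.

The methoxy member's reaction energy in the gas phase amounts to -32.2 kcal/mol, the trifluoromethyl member's to -37.4 kcal/mol; the trifluoromethyl member's reaction energy is the lower of the two, by 5.2 kcal/mol.

In a conductor-like polarizable continuum model of acetonitrile the reaction energy of the methoxy member is -30.1 kcal/mol and that of the trifluoromethyl member -36.6 kcal/mol; the trifluoromethyl member's reaction energy is the lower of the two, by 6.5 kcal/mol.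

The difference, the trifluoromethyl member's reaction energy less the methoxy member's, is what a formal exchange would cost or give: the trifluoromethyl member's reaction forwards together with the methoxy member's backwards.

As the medium changes, the methoxy member's reaction energy shifts by +2.1 kcal/mol, the trifluoromethyl member's by +0.8 kcal/mol: the difference goes from -5.2 kcal/mol to -6.5 kcal/mol, a change of 1.3 kcal/mol.

In this class, where 533 pairs of 315 reactions are counted, this change of medium shifts a reaction energy by 2.0 kcal/mol and the difference within a pair by 0.5 kcal/mol, median sizes; in eight pairs out of ten the difference changes by at most 0.9 kcal/mol; a lower member is named in the gas phase in 414 pairs; in the conductor-like model of acetonitrile that member stays lower in 383, gives way in none, and the call is too close in 31; that count includes this pair.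

In the case of one more pair from this class, carry the difference in the gas phase over unchanged; eight times out of ten the difference in the conductor-like model of acetonitrile lies within 0.9 kcal/mol of that; in 383 of the 414 ranked pairs the lower member stays the same; one reaction energy alone shifts by 2.0 kcal/mol in the median, at least double the 0.5 kcal/mol of a difference; the counts compare one setting with the other and give no verdict on the continuum model.

For this pair the rule is off by 1.3 kcal/mol, a miss outside the 0.9 kcal/mol that covers eight pairs in ten; in the gas phase as in the conductor-like model of acetonitrile, the lower reaction energy belongs to the trifluoromethyl member.

How often such an estimate holds was counted on some computed cases of the class; for further cases it may hold less often.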